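The question is how high the barrier of the step `O=c1o[cH:7][cH:8][c:1](-c2ccccc2)[cH:3]1.C[C:4]#[CH:9]>>C[C:4]1=[CH:9][C@H:7]2OC(=O)[C@@H:3]1[C:1](c1ccccc1)=[CH:8]2` lies and what its transition state looks like. The forecaster saw only the structures, the bonds that change, the level, the medium and what was asked, and it saw no number of the calculation.

The step drawn here, read from left to right, is a Diels-Alder reaction of a 2-pyrone with an alkyne. Partner A is `O=c1[cH:3][c:1](-c2ccccc2)[cH:8][cH:7]o1`, which bears C1, C3, C7 and C8, and partner B is `[CH:9]#[C:4]C`, which bears C4 and C9. The ring of partner A has six atoms. C1 carries the phenyl group, C7 is bonded to the ring oxygen and C3 is bonded to the carbonyl carbon. C4 carries the methyl group and C9 carries a hydrogen. The drawn product `C[C:4]1=[CH:9][C@@H:7]2[CH:8]=[C:1](c3ccccc3)[C@H:3]1C(=O)O2` holds two new bonds, C3-C4 and C7-C9, and no bond breaks. The ester group stays in the product as a bridge between C3 and C7. C1-C8 rises to a double bond, while C3-C1 and C8-C7 drop to single bonds. C4-C9 is drawn triple in partner B and double in the product.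

The forecaster reasoned that the cost would lie in the distortion of both partners and in the loss of the alkyne's linearity. It reasoned that the two forming bonds would repay part of that cost. The forecaster argued that alkynes would be poor partners in this step and that bringing two molecules together would carry an entropic penalty. From these costs the forecaster inferred a definite figure for the free-energy barrier.

The two forming bonds were expected to be unequal. The forecaster reasoned that the terminal alkyne carbon C9 would be the richer end and the less encumbered one. It thought that C7 next to the ring oxygen would be the most reactive end of the diene. C7-C9 was therefore expected to be the shorter bond. The forecaster expected C3-C4 to be the longer bond, with the methyl-bearing C4 approaching a C3 placed beside the carbonyl group and the phenyl-bearing C1. The forecaster assumed that bond formation would be the main reorganization along the path. It concluded that the transition state would be central.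

Barriers are counted from the separated molecules; unless something else is named they are given in free energy (low modes after Grimme, 1 M), in the gas phase, at ωB97M-V/def2-TZVP//B3LYP-D3(BJ)/def2-SVP. For the overall step the calculation gives a reaction energy of -23.5 kcal/mol in free energy (low modes after Grimme, 1 M) between the separate, relaxed molecules of the two sides at ωB97M-V/def2-TZVP//B3LYP-D3(BJ)/def2-SVP in the gas phase. Reaching the transition state costs a barrier of 34.9 kcal/mol in free energy (low modes after Grimme, 1 M) above the separated molecules at ωB97M-V/def2-TZVP//B3LYP-D3(BJ)/def2-SVP in the gas phase. The blind forecast of 37.0 kcal/mol for the barrier in free energy (low modes after Grimme, 1 M) above the separated molecules at ωB97M-V/def2-TZVP//B3LYP-D3(BJ)/def2-SVP in the gas phase lies 2.1 kcal/mol over the calculated value.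

Among the frontier orbitals, the calculation places the HOMO of partner B at -7.3 eV at B3LYP-D3(BJ)/def2-SVP and the LUMO of partner A at -2.1 eV at B3LYP-D3(BJ)/def2-SVP. The gap from the HOMO of partner B to the LUMO of partner A at B3LYP-D3(BJ)/def2-SVP, 5.2 eV, is smaller than the gap from the HOMO of partner A to the LUMO of partner B at B3LYP-D3(BJ)/def2-SVP, 7.8 eV.

The optimised transition state has a single imaginary frequency of 518i cm-1, and the path has a single stage. Its forming bonds come next. In this structure one finds C7-C9 at 2.12 Å at the transition state. The forecast of 2.16 Å for C7-C9 is 0.04 Å longer than the calculated value and counts as a hit. The other new bond appears as C3-C4 at 2.34 Å. The forecast of 2.32 Å for C3-C4 is 0.02 Å shorter than the calculated value and counts as a hit. For comparison, the finished bonds stand as C7-C9 at 1.52 Å at the product end of the path and C3-C4 at 1.53 Å.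

What remains is the look of the transition state. By bond order is meant the Wiberg bond order in the IAO basis, by charge the IAO charge, at B3LYP-D3(BJ)/def2-SVP. Partner B has given up 0.03 e of charge at the transition state, and partner A has taken up 0.03 e of charge at the transition state. The bonds in the making carry C7-C9 with a bond order of 0.39 at the transition state and C3-C4 with a bond order of 0.28. Inside the ring of partner A stand C1-C8 with a bond order of 1.40, C3-C1 with a bond order of 1.36 and C8-C7 with a bond order of 1.36. The alkyne unit shows C4-C9 with a bond order of 2.43. C7-C9 has covered 39% of the way to its product bond order, and C3-C4 has covered 29% of the way to its product bond order. The two forming bonds have made 34% of their change in bond order on average. The blind forecast that the transition state would be central does not hold: the transition state is early.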